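`[CH:3]#[N+:1][CH2-:9].C/[CH:4]=[N:7]/c1ccc(Cl)cc1>>C[C@H:4]1[CH:3]=[N:1][CH2:9][N:7]1c1ccc(Cl)cc1`

`[CH:3]#[N+:1][CH2-:9].C/[CH:4]=[N:7]/c1ccc([N+](=O)[O-])cc1>>C[C@@H:4]1[CH:3]=[N:1][CH2:9][N:7]1c1ccc([N+](=O)[O-])cc1`

Taken from left to right as drawn, the one reaction is a 1,3-dipolar cycloaddition of a nitrile ylide to an imine and so is the other.

Both the chloro member and the nitro member start from one nitrile ylide, a chain of three atoms: C3 carries a hydrogen, N1 stands in the middle, and C9 is the methylene end. Its partner on the left-hand side is in each case an imine, with a carbon-nitrogen double bond between C4, which carries a methyl group and a hydrogen, and N7, which carries an aryl ring. The right-hand side of each reaction is one molecule with a five-membered ring of three carbons and two nitrogens. Two new bonds close that ring in both members: C3-C4 forms between the hydrogen-bearing end of the ylide and the imine carbon, and C9-N7 forms between the methylene end and the imine nitrogen. C4-N7 drops to a single bond. Where the ylide has a triple bond between its hydrogen-bearing carbon and its central nitrogen, the ring has a double bond. Nothing is split off: every atom of the left-hand side stands on the right-hand side.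

The group that is changed stands on the aryl ring: the chloro member has a chlorine atom there, the nitro member a nitro group. On both sides of each reaction that ring is bonded to N7, and the group stands at the para position, on the ring carbon opposite the one bonded to N7. It sits further off, on no atom whose bonds change and next to none.

Both reaction energies are defined alike: the difference between the separate, relaxed molecules of the two sides, with the left-hand side subtracted; a difference of 1.0 kcal/mol or less is too close to call; above that, the lower reaction energy is the more negative or less positive one; reactants and products keep the structures optimised at B3LYP-D3(BJ)/def2-SVP, where their harmonic frequencies are computed as well; the reaction energies compared come from the single level B3LYP-D3(BJ)/def2-SVP, for the gas phase; in the free energies the temperature is 298.15 K and each molecule is an ideal gas at 1 atm; both reactions join two molecules into one; the entropy lost with the free motion of two molecules enters only the free energy, with a plus sign.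

For the reaction energy in electronic energy the calculation returns -64.0 kcal/mol for the chloro member and -66.4 kcal/mol for the nitro member; the difference comes to 2.4 kcal/mol, and the lower value belongs to the nitro member.

In free energy the chloro member shows a reaction energy of -44.3 kcal/mol, the nitro member one of -46.4 kcal/mol; the nitro member's reaction energy is the lower of the two, by 2.1 kcal/mol.

Run the nitro member's reaction forwards and the chloro member's backwards, on paper: the energy of that exchange is the nitro member's reaction energy less the chloro member's.

Between electronic energy and free energy the shifts in reaction energy are +19.7 kcal/mol for the chloro member, +20.0 kcal/mol for the nitro member; that takes the difference from -2.4 kcal/mol to -2.1 kcal/mol: a change of 0.3 kcal/mol.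

Within the class (41 counted pairs from 41 reactions), a pair's difference changes by a median of 0.3 kcal/mol, against 19.2 kcal/mol for a reaction energy alone, both as sizes; in eight pairs out of ten the change is 0.5 kcal/mol or less; ranking is possible in electronic energy for 35 pairs: in free energy the ranking comes out the same in 32, opposite in none, too close to call in 3; that count includes this pair.

Given a further pair from this class, no correction is applied: the difference in electronic energy is taken over in free energy, and eight times out of ten that misses by 0.5 kcal/mol or less; of the 35 ranked pairs the ranking survives in 32; the 0.3 kcal/mol of a difference compares with 19.2 kcal/mol for a reaction energy on its own: at least double; the 0.5 kcal/mol reflects how the differences scatter, not how accurate the harmonic treatment is.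

This pair: a change of 0.3 kcal/mol in the difference, within the 0.5 kcal/mol that covers eight pairs in ten; the ranking is the same both times: the nitro member lies lower in electronic energy and in free energy.

How often such an estimate holds was counted on some computed cases of the class; for further cases it may hold less often.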